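Let us put the two partners on the board and read what sits where. In `C[N-:2][N+:5]#[C:4]C(=O)OC`, C4 carries the methyl ester group and is triply bonded to N5, which bears the formal positive charge. N5 is joined to N2, which bears the formal negative charge and a methyl group. In `[CH:1]#[C:9]CF`, the triple bond runs between C1, a terminal carbon with its hydrogen, and C9, which carries the fluoromethyl group. Each partner offers two ends to the other: C4 and N2 on one side, C1 and C9 on the other. N5 stands between C4 and N2 and takes up no new bond.

The whole step, with its labels, is `COC(=O)[C:4]#[N+:5][N-:2]C.FC[C:9]#[CH:1]>>COC(=O)[c:4]1[n:5][n:2](C)[c:9](CF)[cH:1]1`. As drawn, from left to right, this step is a 1,3-dipolar cycloaddition of a nitrile imine to an alkyne.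

Two bonds form, C4-C1 and N2-C9. The drawn product has a ring of five atoms: C4, N5, N2, C9 and C1. It carries no formal charges. In that ring the methyl group on N2 and the fluoromethyl group on C9 stand on neighbouring atoms, and C1, with its hydrogen, lies next to C4 and its ester group.

Before we walk along the path, the setting, unless another is named: electronic energy, B3LYP-D3(BJ)/def2-SVP, the gas phase, with a barrier measured from the complex of the two partners. Bond orders are Wiberg bond orders in the IAO basis.

Where along the path does the transition state lie? The transition state is reached at 17% of the stretch of the path in which the bonds change. We look there at C4-C1 and N2-C9: at 17% of the stretch of the path in which the bonds change, the electronic energy at B3LYP-D3(BJ)/def2-SVP in the gas phase is 7.1 kcal/mol above the complex of the two partners, with C4-C1 at 2.27 Å (bond order 0.22), N2-C9 at 2.56 Å (0.13).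

How high is the climb to that transition state? The calculation gives a barrier of 7.1 kcal/mol in electronic energy above the complex of the two partners at B3LYP-D3(BJ)/def2-SVP in the gas phase. Beside it stands a barrier of 9.8 kcal/mol in electronic energy above the complex of the two partners at ωB97M-V/def2-TZVP//B3LYP-D3(BJ)/def2-SVP in the gas phase.

How far have the two forming bonds come at the transition state? The two forming bonds have made 14% of their change in bond order at the transition state, on average: by that measure (under 40% early, over 60% late) it is early; where it lies on the way, in per cent of the stretch, is another measure.

Do C4-C1 and N2-C9 change together or one after the other? Along the path C4-C1 changes before N2-C9. In numbers, C4-C1 is half changed at 40% of the stretch of the path in which the bonds change, and N2-C9 is half changed at 60% of that stretch. The path has a single stage.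

We look once more at C4-C1 and N2-C9: at 99% of the stretch of the path in which the bonds change, the electronic energy at B3LYP-D3(BJ)/def2-SVP in the gas phase is 83.7 kcal/mol below the complex of the two partners, with C4-C1 at 1.45 Å (bond order 1.25), N2-C9 at 1.48 Å (1.15). The point at 99% of that stretch is not the path's end: its energy stands 23.7 kcal/mol above the minimum at the product end of the path. The step as a whole comes with a -107.4 kcal/mol reaction energy in electronic energy between the minima at the two ends of the path at B3LYP-D3(BJ)/def2-SVP in the gas phase.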